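Notes to self on the cycloaddition of `C=CC(=C)Cl` and `O=C1C=CC(=O)C(Br)=C1`, read from the drawn structures before any energy comes in.

Labelled, the diene is `Cl[C:7]([CH:4]=[CH2:6])=[CH2:9]` and the quinone is `O=C1C=CC(=O)[CH:1]=[C:2]1Br`. The diene carries its chlorine on C7, an inner carbon of the four-carbon chain; the two ends, C6 and C9, are plain methylene carbons, and C4 bears only a hydrogen. In the quinone the reacting double bond is C2-C1. C2 carries the bromine, C1 carries a hydrogen, and each of the two sits next to a carbonyl carbon of the ring. The other double bond of the quinone has hydrogens only and stays as drawn.

The whole change is `Cl[C:7]([CH:4]=[CH2:6])=[CH2:9].O=C1C=CC(=O)[CH:1]=[C:2]1Br>>O=C1C=CC(=O)[C@H:1]2[CH2:9][C:7](Cl)=[CH:4][CH2:6][C@@:2]12Br`. Two new bonds close: C6-C2 forms and C9-C1 forms. C6-C4 drops to a single bond, C7-C9 drops to a single bond, and C2-C1 drops to a single bond, while C4-C7 rises to a double bond. So the chlorine ends up on a ring double bond, and the bromine on a carbon shared by both rings of `O=C1C=CC(=O)[C@]2(Br)CC=C(Cl)C[C@H]12`. At the saddle point the reacting atoms form a ring of six atoms, and the shape is exo.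

Open questions for this page: how high is the barrier at the level where the geometries were optimised? What do the other levels give as single points on those same optimised structures? By how much does each differ from the geometry's own level, and which way?

Convention, said once: the level is B3LYP-D3(BJ)/def2-SVP in the gas phase and the energies are given in electronic energy, unless something else is named; a barrier is counted from the separated molecules.

All barriers side by side: the barrier in electronic energy above the separated molecules in the gas phase, always with the saddle point and the minima on both sides as optimised at B3LYP-D3(BJ)/def2-SVP, comes to 11.1 kcal/mol at B3LYP-D3(BJ)/def2-SVP, 23.8 kcal/mol at B3LYP/def2-SVP, 17.1 kcal/mol at M06-2X/def2-TZVP, 11.6 kcal/mol at PBE0-D3(BJ)/def2-TZVP and 17.4 kcal/mol at ωB97M-V/def2-TZVP.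

Now the reaction energies, same order of levels. The geometry's own level yields a reaction energy in electronic energy between the separate, relaxed molecules of the two sides at B3LYP-D3(BJ)/def2-SVP in the gas phase that comes to -45.3 kcal/mol. With the dispersion term left out there is a reaction energy in electronic energy between the separate, relaxed molecules of the two sides at B3LYP/def2-SVP//B3LYP-D3(BJ)/def2-SVP in the gas phase that comes to -33.8 kcal/mol. Next comes a reaction energy in electronic energy between the separate, relaxed molecules of the two sides at M06-2X/def2-TZVP//B3LYP-D3(BJ)/def2-SVP in the gas phase that comes to -43.8 kcal/mol. Then there is a reaction energy in electronic energy between the separate, relaxed molecules of the two sides at PBE0-D3(BJ)/def2-TZVP//B3LYP-D3(BJ)/def2-SVP in the gas phase that comes to -48.2 kcal/mol. The remaining single point has a reaction energy in electronic energy between the separate, relaxed molecules of the two sides at ωB97M-V/def2-TZVP//B3LYP-D3(BJ)/def2-SVP in the gas phase that comes to -47.0 kcal/mol.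

Now the shifts of the barrier. On the dispersion term: at B3LYP-D3(BJ)/def2-SVP, in electronic energy, the D3(BJ) dispersion term lowers the barrier, counted from the separated molecules, by 12.7 kcal/mol. For the next level in the row, set against B3LYP-D3(BJ)/def2-SVP, M06-2X/def2-TZVP//B3LYP-D3(BJ)/def2-SVP raises the barrier, counted from the separated molecules, by 6.1 kcal/mol, both in electronic energy in the gas phase. Then, set against B3LYP-D3(BJ)/def2-SVP, PBE0-D3(BJ)/def2-TZVP//B3LYP-D3(BJ)/def2-SVP moves the barrier, counted from the separated molecules, by 0.5 kcal/mol, which counts as about the same, both in electronic energy in the gas phase. And to close the row, set against B3LYP-D3(BJ)/def2-SVP, ωB97M-V/def2-TZVP//B3LYP-D3(BJ)/def2-SVP raises the barrier, counted from the separated molecules, by 6.3 kcal/mol, both in electronic energy in the gas phase.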